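The forecaster could see the structures, the level, the medium and which bonds change. The forecaster could see no number of the calculation.

What is drawn? The step is `C[Si](C)(C)C[C@@H:1]([C:7](C)=[O:8])[SiH3:4]>>C[Si](C)(C)C/[CH:1]=[C:7](/C)[O:8][SiH3:4]`. On the left, C1 bears Si4, a trimethylsilylmethyl group and C7, and C7 bears a methyl group and a double bond to O8. On the right, Si4 is bonded to O8, and C1 and C7 share a double bond. Si4-O8 forms and Si4-C1 breaks. C1-C7 rises to a double bond, and C7-O8 drops to a single bond.

The step drawn here, read from left to right, is a 1,3-shift of a silyl group from carbon to oxygen.

How should the silicon travel? The forecaster pictured one concerted swing from carbon to oxygen. It pictured a small ring through Si4, C1, C7 and O8, with silicon bound partly to both ends. The forecaster reasoned that a bare silyl group with three hydrogens should reach this arrangement readily.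

How high should the step be? The forecaster judged that so small a ring would cost energy. It argued that the step should need heating and should stay out of reach at room temperature.

What should the two changing bonds look like? The forecaster expected the silicon-carbon bond to be clearly stretched. It expected the silicon-oxygen bond to be somewhat longer than a normal one.

Where should the saddle point lie along the path? The forecaster argued that trading a silicon-carbon bond for a stronger silicon-oxygen bond should make the step strongly downhill. It reasoned that this should pull the geometry slightly toward the reactant side. It thought that the small ring should demand a substantial approach of silicon to oxygen. The forecaster concluded that these two pulls should leave the transition state in the centre.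

What kind of saddle point does the calculation locate? It has a single imaginary frequency of 455i cm-1, and the path runs in one stage.

What moves in that mode? Of the stretching of the two forming and breaking bonds in the imaginary mode, Si4-O8 makes up 36%, and of the stretching of the two forming and breaking bonds in the imaginary mode, Si4-C1 makes up 64%.

How does the bond that breaks look? The calculation has Si4-C1 at 1.91 Å at the reactant end of the path and Si4-C1 at 2.23 Å at the transition state. The forecast of 2.25 Å for Si4-C1 is 0.02 Å longer than the calculated value and counts as a hit.

And the bond that forms? The optimised structures give Si4-O8 at 1.67 Å at the product end of the path and Si4-O8 at 1.94 Å at the transition state. The forecast of 1.95 Å for Si4-O8 is 0.01 Å longer than the calculated value and counts as a hit.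

Where does the charge go on the way up? The bond orders are of Wiberg's kind, in the IAO basis and the charges are IAO charges, at B3LYP-D3(BJ)/def2-SVP. The silicon appears as Si4 with a charge of 0.63 e at the reactant end of the path and Si4 with a charge of 0.77 e at the transition state. For the oxygen the calculation has O8 with a charge of -0.42 e at the reactant end of the path and O8 with a charge of -0.52 e at the transition state. For the carbon that silicon leaves it has C1 with a charge of -0.39 e at the reactant end of the path and C1 with a charge of -0.36 e at the transition state.

How far have the bonds come at the saddle point? The structure carries an Si4-O8 bond order of 0.42 beside an Si4-C1 bond order of 0.40. Within the carbon-carbon-oxygen chain it carries a C1-C7 bond order of 1.33 beside a C7-O8 bond order of 1.35. Si4-O8 stands at 51% of its change in bond order, and Si4-C1 stands at 54% of its change in bond order. The two forming and breaking bonds have made 52% of their change in bond order on average, with a synchronicity of 0.96 at the transition state. On the position of the saddle point along the path, the blind forecast that the transition state would be central holds: this is a central transition state.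

Now the energies. Unless something else is named, an energy here is a free energy (low modes after Grimme, 1 atm) at ωB97M-V/def2-TZVP on geometries from B3LYP-D3(BJ)/def2-SVP in the gas phase, and a barrier is counted from the minimum at the reactant end of the path. Between its two ends the step comes out with a reaction energy in free energy (low modes after Grimme, 1 atm) between the minima at the two ends of the path at ωB97M-V/def2-TZVP//B3LYP-D3(BJ)/def2-SVP in the gas phase that comes to -9.5 kcal/mol.

Does a surrounding medium move the climb? Going from the gas phase to a conductor-like polarizable continuum model of toluene at B3LYP-D3(BJ)/def2-SVP, in electronic energy, moves the barrier, counted from the reactant at its lowest located minimum, by 0.0 kcal/mol, which counts as about the same. Going from the gas phase to the SMD (solvation model based on density) continuum model of toluene at B3LYP-D3(BJ)/def2-SVP, in electronic energy, moves the barrier, counted from the reactant at its lowest located minimum, by 0.4 kcal/mol, which counts as about the same. Going from the gas phase to a conductor-like polarizable continuum model of acetonitrile at B3LYP-D3(BJ)/def2-SVP, in electronic energy, moves the barrier, counted from the reactant at its lowest located minimum, by 0.1 kcal/mol, which counts as about the same. Going from the gas phase to the SMD (solvation model based on density) continuum model of acetonitrile at B3LYP-D3(BJ)/def2-SVP, in electronic energy, moves the barrier, counted from the reactant at its lowest located minimum, by 0.5 kcal/mol, which counts as about the same.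

How high is the climb itself? With the saddle point and the minima on both sides kept as optimised at B3LYP-D3(BJ)/def2-SVP, the barrier in free energy (low modes after Grimme, 1 atm) above the minimum at the reactant end of the path in the gas phase comes to 34.2 kcal/mol at B3LYP-D3(BJ)/def2-SVP, 32.6 kcal/mol at B3LYP-D3(BJ)/6-31G(d), 31.8 kcal/mol at M06-2X/6-31G(d), 32.3 kcal/mol at PBE0-D3(BJ)/def2-SVP and 29.5 kcal/mol at ωB97M-V/def2-TZVP. The blind forecast of 31.0 kcal/mol for the barrier in free energy (low modes after Grimme, 1 atm) above the minimum at the reactant end of the path at ωB97M-V/def2-TZVP//B3LYP-D3(BJ)/def2-SVP in the gas phase lies 1.5 kcal/mol over the calculated value and counts as a hit.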